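Student: How do I work out what the saddle point of this fragmentation looks like and how high it sits?

Tutor: Let us begin with the problem as it is set. Consider the reaction `[H]/N=[C:3](N)/[N:9]=[N:7]\[CH2:6][CH3:8]>>[CH2:8]=[CH2:6].[H]/N=[CH:3]\N.[N:9]#[N:7]`, in which one molecule gives three. Find the barrier, and find the four distances C3-H8, C8-H8, C6-N7 and C3-N9 at the transition state. The convention for the answer is this: what follows is electronic energy at B3LYP-D3/TZVP in the gas phase wherever nothing else is named, with each barrier counted from the reactant as the data set optimised it on its own. The energies are the RGD1 data set's own, at B3LYP-D3/TZVP; the set assigned the saddle point to this reaction with a trained classifier and reports no path followed from it at a DFT level; bond orders and charges are ours, at B3LYP-D3(BJ)/def2-SVP on the data set's geometries.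

Now the solution, read off the structures. In the reactant `[H]/N=[C:3](N)/[N:9]=[N:7]\[CH2:6][CH3:8]`, the carbon C3 carries an imino group and an amino group and is bonded to N9. N9 is doubly bonded to N7, and N7 holds an ethyl group through C6, with H8 sitting on the methyl carbon C8. On the product side there are `[CH2:8]=[CH2:6]`, `[H]/N=[CH:3]\N` and `[N:9]#[N:7]`. Setting the two pictures side by side tells you which bonds change. C3-H8 forms. C8-H8 breaks, C6-N7 breaks and C3-N9 breaks. C6-C8 rises to a double bond, and N7-N9 rises to a triple bond. The atoms C3, N9, N7, C6, C8 and H8 close a ring of six atoms, so the transition state is a six-membered one.

How high is the barrier? The forecaster reasoned that setting free dinitrogen and ethene gives a very large driving force. It reasoned that the products should therefore lie well below the reactant, so that the barrier should fall beneath that of an ordinary all-carbon fragmentation of this kind. The forecaster thought that the amino and imino groups would help C3 take up the hydrogen. For the size of the driving force, the calculation gives a reaction energy of -29.1 kcal/mol in electronic energy at B3LYP-D3/TZVP in the gas phase (between the molecules of the two sides, each as the data set optimised it on its own). For the climb itself it gives a barrier of 41.4 kcal/mol in electronic energy at B3LYP-D3/TZVP in the gas phase (above the reactant as the data set optimised it on its own). On that number, the blind forecast of 33.0 kcal/mol for the barrier in electronic energy at B3LYP-D3/TZVP in the gas phase (above the reactant as the data set optimised it on its own) came out 8.4 kcal/mol too low. For the way back, putting three molecules into one, the calculation gives a reverse barrier of 70.6 kcal/mol in electronic energy at B3LYP-D3/TZVP in the gas phase (above the separate products, each as the data set optimised it on its own).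

Next, how stretched are the breaking bonds? The forecaster argued that the bond whose cleavage releases dinitrogen should be the most advanced of all. It expected the hydrogen to sit roughly in the middle of its transfer from C8. The saddle point of the calculation shows lengths of 1.61 Å for C3-H8 and 1.18 Å for C8-H8 and 1.90 Å for C6-N7 and 2.01 Å for C3-N9 at the transition state. For the carbon-nitrogen bond of the ethyl group, the forecast of 1.95 Å for C6-N7 came out 0.05 Å too long, which counts as a hit. For the hydrogen, the forecast of 1.35 Å for C8-H8 came out 0.17 Å too long.

To see how far each bond has changed you need bond orders, and a word on what they mean here: bond orders are Wiberg bond orders in the IAO basis and charges are IAO charges, at B3LYP-D3(BJ)/def2-SVP on the data set's geometries. On the hydrogen transfer: C8-H8 has made 28% of its change in bond order at the transition state, and C3-H8 has made 24% of its change in bond order. On the two carbon-nitrogen bonds: C6-N7 has made 47% of its change in bond order, and C3-N9 has made 60% of its change in bond order. Comparing the ethyl side with the hydrogen, at the transition state, C8-H8 is less advanced than C6-N7. For the whole ring, on average the four forming and breaking bonds stand at 40% of their change in bond order at the transition state, and the saddle point is early.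

In short: a barrier of 41.4 kcal/mol in electronic energy at B3LYP-D3/TZVP in the gas phase (above the reactant as the data set optimised it on its own); C3-H8 at 1.61 Å and C8-H8 at 1.18 Å and C6-N7 at 1.90 Å and C3-N9 at 2.01 Å at the transition state.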